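Start with what the drawing itself shows, and ask what it can be trusted for. The reactant, `C[C:4]1=[CH:1][C:3](=O)[C@@:6]1(C)Cc1ccccc1`, is a four-membered ring with a carbonyl group in it. C3 carries the carbonyl oxygen. C1 carries one hydrogen and is double-bonded to C4, which bears a methyl group. C6 bears a methyl group and a benzyl group and is bonded to both C3 and C4. The second drawing, `C[C:4]1=[CH:1][C:3](=O)[C@:6]1(C)Cc1ccccc1`, differs from the first in the handedness at C6. These are mirror images, and the hand drawn is arbitrary: either enantiomer can take either of the paths below.

What has to change? Bond orders are Wiberg bond orders in the IAO basis, at B3LYP-D3(BJ)/def2-SVP. C3-C6 breaks, C3-C1 rises to a double bond, C4-C6 rises to a double bond, and C1-C4 drops to a single bond. The ring opens, and C3 ends up as the central carbon of a ketene. Both paths change the same bonds. Their names tell them apart: the alkene between C4 and C6 comes out Z on one path and E on the other. The Z-alkene path is `C[C:4]1=[CH:1][C:3](=O)[C@@:6]1(C)Cc1ccccc1>>C/[C:4]([CH:1]=[C:3]=O)=[C:6](\C)Cc1ccccc1`, ending at `C/C(C=C=O)=C(\C)Cc1ccccc1`. The E-alkene path is `C[C:4]1=[CH:1][C:3](=O)[C@:6]1(C)Cc1ccccc1>>C/[C:4]([CH:1]=[C:3]=O)=[C:6](/C)Cc1ccccc1`, ending at `C/C(C=C=O)=C(/C)Cc1ccccc1`.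

What could anyone argue from these drawings alone? The forecaster reasoned that the conrotatory motion must turn one group on C6 inward toward the forming ketene and the other outward. The forecaster pictured the benzyl group swinging outward on the E-alkene path and inward on the Z-alkene path. The forecaster assumed that the electronic preferences of the two groups would nearly cancel, and that their difference in size would remain. The forecaster argued that turning the benzyl group inward should cost more than turning the methyl group inward, because it carries a phenyl ring. The forecaster expected that the E-alkene path would have the lower barrier.

Now for the energies: the level is ωB97M-V/def2-TZVP//B3LYP-D3(BJ)/def2-SVP in the gas phase and the energies are given in electronic energy, unless something else is named; a barrier is counted from the reactant at its lowest located minimum. The blind forecast that the E-alkene path would have the lower barrier does not hold: the barrier in electronic energy above the reactant at its lowest located minimum at ωB97M-V/def2-TZVP//B3LYP-D3(BJ)/def2-SVP in the gas phase on the E-alkene path, 32.4 kcal/mol, and that on the Z-alkene path, 32.8 kcal/mol, are about the same.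

Can the two barriers be told apart? The barrier in electronic energy above the reactant at its lowest located minimum at ωB97M-V/def2-TZVP//B3LYP-D3(BJ)/def2-SVP in the gas phase of the Z-alkene path and that of the E-alkene path lie 0.4 kcal/mol apart, which counts as about the same. The E-alkene path and the Z-alkene path lie too close to name a winner.

Two barriers leave the structures at the top unseen. The bond to ask about is the one that breaks, and the question is how long it has become. At the two saddle points, C3-C6 at the E-alkene transition state, 2.13 Å, and that bond at the Z-alkene transition state, 2.14 Å, are about the same. Where on the way from ring to ketene do these structures stand? The transition state is central in both paths.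

The ends of the paths deserve the same scrutiny: do the two ketene products stand apart in energy from the common reactant? The reaction energy in electronic energy between the separate, relaxed molecules of the two sides at ωB97M-V/def2-TZVP//B3LYP-D3(BJ)/def2-SVP in the gas phase on the E-alkene path, 4.7 kcal/mol, and that on the Z-alkene path, 3.9 kcal/mol, are about the same.

One last question remains: do the barriers depend on the energy method? The level used for the geometries offers a second reading. The barrier in electronic energy above the reactant at its lowest located minimum at B3LYP-D3(BJ)/def2-SVP in the gas phase on the E-alkene path, 29.0 kcal/mol, and that on the Z-alkene path, 29.6 kcal/mol, are about the same.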